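Read from the structures, `Fc1ccc([N:2]=[N+:3]=[N-:8])cc1.C[C:4]#[C:5]CO>>C[c:4]1[n:8][n:3][n:2](-c2ccc(F)cc2)[c:5]1CO` puts an aryl ring on one end of the azide and a different group on each alkyne carbon. The step drawn here, read from left to right, is a 1,3-dipolar cycloaddition of an azide to an alkyne.

What are the two molecules? `[N-:8]=[N+:3]=[N:2]c1ccc(F)cc1` is an aryl azide: a benzene ring with fluorine para to a chain of three nitrogens. N2 is the nitrogen bonded to that ring, N3 is the middle nitrogen with the formal positive charge, and N8 is the terminal nitrogen with the formal negative charge. `C[C:4]#[C:5]CO` is an alkyne with a primary alcohol on one side. Its triple bond joins C4 and C5. C4 bears a methyl group, and C5 bears a hydroxymethyl group.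

Which bonds change between these atoms? Two bonds form. N2-C5 joins the nitrogen that carries the aryl ring to the carbon that carries the hydroxymethyl group. N8-C4 joins the terminal nitrogen to the carbon that carries the methyl group. The azide's N3-N8 and the alkyne's C5-C4 both end up as bonds of the new ring.

What is new in the product? `C[c:4]1[n:8][n:3][n:2](-c2ccc(F)cc2)[c:5]1CO` holds a five-membered triazole ring, built from three nitrogens and two carbons. Each ring carbon bears one group, N2 bears the aryl ring, and N3 and N8 bear no group.

Counted from the complex of the two partners: electronic energies, gas phase, geometries from B3LYP-D3(BJ)/def2-SVP throughout. This step's barrier is 23.9 kcal/mol at B3LYP/def2-SVP and 22.1 kcal/mol at B3LYP-D3(BJ)/def2-SVP: it moves by -1.8 kcal/mol. Of its class 34 steps are computed alike: for them that move has a median of -1.1 kcal/mol, and eight of ten lie between -2.0 kcal/mol and -0.1 kcal/mol: this step lies inside that span. Take the barrier at B3LYP/def2-SVP of a next step computed alike and add the median of its class; the barrier at B3LYP-D3(BJ)/def2-SVP should lie within 1.0 kcal/mol of that: eight of ten or more of the counted steps lay inside. Left as it stands, this step's 23.9 kcal/mol at B3LYP/def2-SVP lies 1.8 kcal/mol from its barrier at B3LYP-D3(BJ)/def2-SVP; once the median is added the distance is 0.7 kcal/mol (the sum: 22.8 kcal/mol): within the allowance. This step is itself among the 34 steps counted.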